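`C[C:6]1=[C:9](Cl)[CH2:3][O:2][C:5](=O)[CH2:7]1>>C[C:6]([C:9](Cl)=[CH2:3])=[CH2:7].O=[C:5]=[O:2]`

`O=[C:5]1[CH2:7][C:6](c2cccc(Cl)c2)=[C:9](Cl)[CH2:3][O:2]1>>O=[C:5]=[O:2].Clc1cccc([C:6](=[CH2:7])[C:9](Cl)=[CH2:3])c1`

The pair shown is made of two reactions of a single class: each time, from left to right as drawn, a retro-hetero-Diels-Alder loss of carbon dioxide from a 3,6-dihydro-2-pyranone to a diene.

The methyl member and the 3-chlorophenyl member differ in the group on C6, and nowhere else. On the left-hand side of each reaction stands one molecule, a six-membered ring that runs through C6, C9, C3, O2, C5 and C7 and closes back on C6. C5 bears a carbonyl oxygen in addition to O2, C3 and C7 are methylene carbons, and C6 and C9 share the double bond of the ring. On the right-hand side stand two molecules: carbon dioxide, built from C5, O2 and the carbonyl oxygen, and a diene whose chain runs C7, C6, C9, C3. The same bonds change in both members. Two single bonds break, C7-C5 and C3-O2, and the ring is gone. C7-C6 rises to a double bond, C9-C3 rises to a double bond, and O2-C5 rises to a double bond, while C6-C9 drops to a single bond. The group that is exchanged, methyl in one member and 3-chlorophenyl in the other, stands on C6 on both sides. On the left-hand side, C6 is an atom of two bonds that change, C7-C6 and C6-C9, and it is next to C7, whose bond to C5 breaks. On the right-hand side, C6 is an inner carbon of the diene, bonded to C7 and C9.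

One definition serves both members: right-hand side less left-hand side, taken between the separate, relaxed molecules of the two sides; only the kind of energy changes; level and medium stay B3LYP-D3(BJ)/def2-SVP and the gas phase; reaction energies are ranked with their signs, the more negative being the lower, and not ranked at 1.0 kcal/mol or less apart; the structures of reactants and products were optimised once, at B3LYP-D3(BJ)/def2-SVP, and their harmonic frequencies come from that level too; free energy is meant at 298.15 K, with each molecule as an ideal gas at 1 atm; one molecule ends as two in both reactions: translation and rotation are gained at the cost of vibration, a gain of entropy that the free energy counts and the electronic energy does not.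

For the reaction energy in electronic energy the calculation returns 3.6 kcal/mol for the methyl member and 3.0 kcal/mol for the 3-chlorophenyl member: a difference of 0.6 kcal/mol, too close to call.

In free energy the methyl member shows a reaction energy of -9.9 kcal/mol, the 3-chlorophenyl member one of -11.7 kcal/mol: the 3-chlorophenyl member is lower in reaction energy by 1.8 kcal/mol.

The 3-chlorophenyl member's reaction energy less the methyl member's equals the energy of an exchange on paper, in which the 3-chlorophenyl member's reaction runs forwards and the methyl member's backwards.

As the kind of energy changes, the methyl member's reaction energy shifts by -13.5 kcal/mol, the 3-chlorophenyl member's by -14.7 kcal/mol; that takes the difference from -0.6 kcal/mol to -1.8 kcal/mol: a change of 1.2 kcal/mol.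

Within the class (300 counted pairs from 247 reactions), 0.5 kcal/mol is the median size of a difference's change, 14.4 kcal/mol that of a reaction energy's shift; in eight pairs out of ten the change is 1.2 kcal/mol or less; a lower member is named in electronic energy in 215 pairs; in free energy that member stays lower in 176, gives way in 1, and the call is too close in 38; this pair is one of the pairs counted for the class.

Looking ahead to the next pair of this class, carry the difference in electronic energy over unchanged; eight times out of ten the difference in free energy lies within 1.2 kcal/mol of that; the lower member stays the lower in 176 of 215 pairs that can be ranked; one reaction energy alone shifts by 14.4 kcal/mol in the median, at least double the 0.5 kcal/mol of a difference; whether the harmonic treatment is right in itself, these counts do not say.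

Carried over unchanged, this pair's difference would be off by 1.2 kcal/mol, within the 1.2 kcal/mol allowed; no ranking can be given in electronic energy; in free energy the 3-chlorophenyl member is the lower.

How often such an estimate holds was counted on some computed cases of the class; for further cases it may hold less often.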